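The forecaster saw the structures of this step and what was asked, and no number of the calculation. The step is drawn as `C[N-:4][N+:9]#[C:5]C(F)(F)F.Clc1ccc(C[C:1]#[CH:6])cc1>>C[n:4]1[n:9][c:5](C(F)(F)F)[cH:6][c:1]1Cc1ccc(Cl)cc1`. The step drawn here, read from left to right, is a 1,3-dipolar cycloaddition of a nitrile imine to an alkyne. Partner A is `C[N-:4][N+:9]#[C:5]C(F)(F)F`, which bears N4, C5 and N9, and partner B is `[CH:6]#[C:1]Cc1ccc(Cl)cc1`, which bears C1 and C6.

Reading the drawing like any synthetic scheme, partner A is a chain of three heavy atoms, N4, N9 and C5, with N9 in the middle. N4 carries a methyl group and the formal negative charge, N9 carries the formal positive charge, and C5 carries the trifluoromethyl group. N9 and C5 share a triple bond in the drawing. Partner B has a triple bond between C1 and C6. C6 carries only hydrogen, and C1 carries a methylene group joined to a chlorophenyl ring. Two bonds form, C5-C6 and N4-C1, and a ring of five atoms closes. The product has neither of the two triple bonds. The trifluoromethyl group and the chlorophenyl ring come through unchanged.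

The forecaster reasoned that the trifluoromethyl group would pull electron density out of the dipole and make C5 the more electrophilic end. It reasoned that the filled orbital of the alkyne would have its larger coefficient at the open terminal carbon C6. The forecaster concluded that C5-C6 should be the shorter contact at the transition state. The methyl on N4 and the benzyl on C1 should meet across the other contact, and that should push N4-C1 out further. The forecaster reasoned that a nitrile imine with this group should react readily with a modestly electron-rich alkyne. The forecaster assumed that the weakly bound complex of the two partners would have to unwind slightly before the atoms aligned. The forecaster expected a large driving force from closing the ring. It concluded that the transition state should look like the reactants and be early, with long forming bonds, little bending of the dipole and an alkyne only slightly deformed.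

Now the calculation. The search ends at a saddle point with a single imaginary frequency of 326i cm-1. Along the path the bonds change in one stage.

Take the new bond at the trifluoromethyl carbon. The optimised structure has C5-C6 at 2.28 Å at the transition state, with C5-C6 at 1.41 Å at the product end of the path for comparison. The blind forecast of 2.20 Å for C5-C6 at the transition state turned out 0.08 Å too short, which counts as a hit.

The other new bond joins the nitrogen with the methyl group to the carbon with the benzyl group. The same structure has N4-C1 at 2.56 Å, with N4-C1 at 1.37 Å at the product end of the path for comparison. The blind forecast of 2.55 Å for N4-C1 at the transition state turned out 0.01 Å too short, which counts as a hit.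

Next come the energies. For these, the setting, unless another is named: enthalpy, B3LYP-D3(BJ)/def2-TZVP//B3LYP-D3(BJ)/def2-SVP, the gas phase, with a barrier measured from the complex of the two partners. The calculation gives an 11.1 kcal/mol barrier in enthalpy above the complex of the two partners at B3LYP-D3(BJ)/def2-TZVP//B3LYP-D3(BJ)/def2-SVP in the gas phase. The blind forecast of 12.5 kcal/mol for the barrier in enthalpy above the complex of the two partners at B3LYP-D3(BJ)/def2-TZVP//B3LYP-D3(BJ)/def2-SVP in the gas phase turned out 1.4 kcal/mol too high, which counts as a hit.

Each partner pays to reach its transition-state shape. The electronic distortion energy of partner A at B3LYP-D3(BJ)/def2-SVP in the gas phase, 10.9 kcal/mol, is larger than that of partner B, 4.0 kcal/mol. Between the two stands an electronic interaction energy of -13.1 kcal/mol between the two distorted partners at the transition state at B3LYP-D3(BJ)/def2-SVP in the gas phase. Across the whole step there is a reaction energy of -99.8 kcal/mol in enthalpy between the minima at the two ends of the path at B3LYP-D3(BJ)/def2-TZVP//B3LYP-D3(BJ)/def2-SVP in the gas phase.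

That leaves the question of how far the bonds have come at the saddle point. For this, by bond order is meant the Wiberg bond order in the IAO basis, by charge the IAO charge, at B3LYP-D3(BJ)/def2-SVP. The new bonds show a bond order of 0.23 for C5-C6 at the transition state and a bond order of 0.14 for N4-C1. The bonds inside the partners stand at a bond order of 1.58 for N9-N4, a bond order of 1.95 for C5-N9 and a bond order of 2.65 for C6-C1. C5-C6 has made 17% of its change in bond order, and N4-C1 has made 11% of its change in bond order. The two forming bonds have made 14% of their change in bond order on average. The blind forecast that the transition state would be early holds: the transition state is early.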